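For the step `CC[N+:7](=[CH2:1])[O-:3].N#CC[N:8]=[CH2:2]>>CC[N:7]1[CH2:1][N:8](CC#N)[CH2:2][O:3]1`, which bonds change, and where does its computed barrier stand among the steps of its class? The step drawn here, read from left to right, is a 1,3-dipolar cycloaddition of a nitrone to an imine.

Two bonds have to be made: C1-N8 and O3-C2. C1-N7 drops to a single bond, and N8-C2 drops to a single bond. The nitrone `[CH2:1]=[N+:7]([O-:3])CC` supplies C1, N7 and O3: C1 is a methylene end double-bonded to N7, N7 bears an ethyl group and a positive formal charge, and O3, single-bonded to N7, bears a negative formal charge. The imine `[CH2:2]=[N:8]CC#N` supplies C2 and N8: C2 is a methylene end double-bonded to N8, and N8 bears a cyanomethyl group. The product `CC[N:7]1[CH2:1][N:8](CC#N)[CH2:2][O:3]1` is a neutral five-membered ring in which C1 stands between N7 and N8, and C2 stands between N8 and O3. At the saddle point the reacting atoms form a ring of five atoms, and the shape is exo.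

All barriers rest on electronic energies from B3LYP-D3(BJ)/def2-SVP; every structure stays as optimised in the gas phase; a solvent model changes the energy alone; the zero of every barrier is the separated molecules. For this step the calculation gives a barrier of 10.8 kcal/mol in a conductor-like polarizable continuum model of acetonitrile and of 9.3 kcal/mol in the SMD (solvation model based on density) continuum model of acetonitrile, and the shift is -1.5 kcal/mol. In the class as counted, 65 steps, the same change of model shifts the barrier by -1.1 kcal/mol in the median, and by -1.7 kcal/mol to -0.6 kcal/mol in eight of ten; this step belongs to those counted and lies within that span. Should a further step of the class come up, the class's rule gives that step's barrier in the SMD model of acetonitrile as the one in the conductor-like model of acetonitrile less 1.1 kcal/mol, the margin being 0.6 kcal/mol, the farthest that the span runs from its median; that margin is on the change of model alone; more than half of the median shift is margin here (0.6 kcal/mol of 1.1 kcal/mol): the direction carries to a further step, the size much less so. On the present step 10.8 kcal/mol less 1.1 kcal/mol comes out at 9.7 kcal/mol, while the SMD model of acetonitrile gives 9.3 kcal/mol, and that leaves 0.4 kcal/mol, inside the margin; had nothing been taken off, 1.5 kcal/mol would lie between the two.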